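The question is how high the barrier of the step `C=CC[N:8]=[N+:2]=[N-:4].C=CC(=O)[CH:1]=[CH2:5]>>C=CC[N:8]1[N:2]=[N:4][C@@H:1](C(=O)C=C)[CH2:5]1` lies, how long its two forming bonds are at the transition state, and where along the path that transition state stands.

The forecaster could see the structures, the bonds that change, the level and the medium, and it could see no number of the calculation. As drawn, from left to right, this step is a 1,3-dipolar cycloaddition of an azide to an alkene. Partner A is `C=CC[N:8]=[N+:2]=[N-:4]`, which bears N2, N4 and N8, and partner B is `C=CC(=O)[CH:1]=[CH2:5]`, which bears C1 and C5. In partner A, N8 bears the allyl group, N2 stands in the middle of the chain, and N4 is its free end. In partner B, C1 bears the carbonyl group and C5 is the terminal carbon of the reacting double bond. Two bonds form, N8-C5 and N4-C1, so a five-membered ring of N8, N2, N4, C1 and C5 closes. In the drawn product, N8-N2 and C5-C1 have each dropped to a single bond.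

The forecaster reasoned that the azide would have to bend and give up some of its delocalization. It expected the alkene to pyramidalize at the same time, and it reasoned that these costs would set the height of the barrier. The forecaster reasoned that the carbonyl group would draw electron density from the double bond of partner B. It expected the largest coefficient of the empty orbital to sit on C5. The forecaster concluded that this electronic asymmetry would make the two forming bonds unequal at the transition state. It expected the shorter bond to be N8-C5 at the terminal carbon, and it expected the longer one to be N4-C1 at the carbon that bears the carbonyl group. Both forming bonds should still be stretched well beyond final single bonds. The azide should still be close to linear and the alkene only partly pyramidalized. The forecaster concluded that the transition state would be early.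

Now the calculation. Along the path the bonds change in one stage, and the saddle point has a single imaginary frequency of 379i cm-1. For the height of the climb, unless something else is named, an energy here is an electronic energy at ωB97M-V/def2-TZVP on geometries from B3LYP-D3(BJ)/def2-SVP in the gas phase and a barrier is counted from the separated molecules. A first figure from the calculation is a barrier that comes to 5.6 kcal/mol in electronic energy above the separated molecules at B3LYP-D3(BJ)/def2-SVP in the gas phase. The figure to judge is a barrier that comes to 12.7 kcal/mol in electronic energy above the separated molecules at ωB97M-V/def2-TZVP//B3LYP-D3(BJ)/def2-SVP in the gas phase. The blind forecast of 17.0 kcal/mol for the barrier in electronic energy above the separated molecules at ωB97M-V/def2-TZVP//B3LYP-D3(BJ)/def2-SVP in the gas phase came out 4.3 kcal/mol too high.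

Next comes the energy of deforming each molecule into its saddle-point shape. The electronic distortion energy of partner B at B3LYP-D3(BJ)/def2-SVP in the gas phase, 6.1 kcal/mol, is smaller than that of partner A, 17.6 kcal/mol. The two distorted partners then meet with an electronic interaction energy of -18.2 kcal/mol between the two distorted partners at the transition state at B3LYP-D3(BJ)/def2-SVP in the gas phase.

The frontier orbitals of the separate molecules are the next matter. For partner A the calculation places the HOMO of partner A at -7.1 eV at B3LYP-D3(BJ)/def2-SVP and the LUMO of partner A at -0.8 eV at B3LYP-D3(BJ)/def2-SVP. Beside them stand the HOMO of partner B at -7.0 eV at B3LYP-D3(BJ)/def2-SVP and the LUMO of partner B at -2.3 eV at B3LYP-D3(BJ)/def2-SVP. The gap from the HOMO of partner A to the LUMO of partner B at B3LYP-D3(BJ)/def2-SVP, 4.8 eV, is smaller than the gap from the HOMO of partner B to the LUMO of partner A at B3LYP-D3(BJ)/def2-SVP, 6.2 eV.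

Now the forming bonds themselves. The optimised structure has an N8-C5 distance of 2.01 Å at the transition state. The forecast of 2.12 Å for N8-C5 came out 0.11 Å too long, which counts as a hit. The second new bond shows an N4-C1 distance of 2.33 Å. The forecast of 2.30 Å for N4-C1 came out 0.03 Å too short, which counts as a hit.

For the electron flow and the bonding at the saddle point, the charges are IAO charges and the bond orders are of Wiberg's kind, in the IAO basis, at B3LYP-D3(BJ)/def2-SVP. Partner A has given up 0.06 e of charge at the transition state, and partner B has taken up 0.06 e of charge at the transition state. The two new bonds carry an N8-C5 bond order of 0.41 at the transition state and an N4-C1 bond order of 0.27. Within the azide chain the same structure has an N8-N2 bond order of 1.42 and an N2-N4 bond order of 2.14. The alkene keeps a C5-C1 bond order of 1.48. The finished ring has an N8-C5 distance of 1.46 Å at the product end of the path and an N4-C1 distance of 1.50 Å. N8-C5 has covered 41% of the way to its product bond order at the transition state, and N4-C1 has covered 28% of the way to its product bond order. On average the two forming bonds stand at 34% of their change in bond order. The blind forecast that the transition state would be early holds: the saddle point is early.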